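`O=c1o[cH:8][c:9](C(F)(F)F)[cH:4][cH:5]1.C[C:7]#[C:3]C(F)(F)F>>C[C:7]1=[C:3](C(F)(F)F)[C@@H:5]2C(=O)O[C@H:8]1[C:9](C(F)(F)F)=[CH:4]2`

`CO[c:9]1[cH:4][cH:5]c(=O)o[cH:8]1.C[C:7]#[C:3]C(F)(F)F>>CO[C:9]1=[CH:4][C@H:5]2C(=O)O[C@@H:8]1[C:7](C)=[C:3]2C(F)(F)F`

The pair shown is made of two reactions of a single class: from left to right as drawn, a Diels-Alder reaction of a 2-pyrone with an alkyne each time.

Both reactions use the same alkyne, with a methyl group on C7 and a trifluoromethyl group on C3. On the left-hand side of the trifluoromethyl member, that alkyne stands beside a pyrone ring carrying a trifluoromethyl group on C9. On the left-hand side of the methoxy member, it stands beside a pyrone ring carrying a methoxy group on C9. In that ring, C8 is the carbon bonded to the ring oxygen, and C5 is the carbon bonded to the carbonyl carbon. The right-hand side of each member is one bridged bicyclic molecule, with the carbonyl carbon and the ring oxygen as the bridge between C5 and C8.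

In both members, the right-hand side has two bonds that the left-hand side lacks: C5-C3 and C8-C7. No bond is gone outright. The triple bond C3-C7 drops to a double bond. In the ring, C5-C4 and C9-C8 drop to single bonds, and C4-C9 rises to a double bond.

The one group that is changed is the one on C9: a trifluoromethyl group in the trifluoromethyl member, and a methoxy group, bonded through its oxygen, in the methoxy member. It stands on C9 on both sides. C9 is an end of neither new bond. It stands next to C8, one end of C8-C7, and C4 lies between it and C5. C9 is itself an end of C9-C8 and of C4-C9.

A reaction energy is, for both members, the difference between the separate, relaxed molecules of the two sides, left-hand side subtracted from right-hand side; the same structures, those optimised at B3LYP-D3(BJ)/def2-SVP, are used at both levels; a difference of 1.0 kcal/mol or less is too close to call; above that, the lower reaction energy is the more negative or less positive one; the four reaction energies are electronic energies, computed for the gas phase.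

The reaction energies at B3LYP/def2-SVP are -31.3 kcal/mol (the trifluoromethyl member) and -35.8 kcal/mol (the methoxy member); the methoxy member's reaction energy is the lower of the two, by 4.5 kcal/mol.

At B3LYP-D3(BJ)/def2-SVP the reaction energy of the trifluoromethyl member is -41.0 kcal/mol and that of the methoxy member -45.3 kcal/mol; the two differ by 4.3 kcal/mol, with the methoxy member the lower.

The methoxy member's reaction energy less the trifluoromethyl member's equals the energy of an exchange on paper, in which the methoxy member's reaction runs forwards and the trifluoromethyl member's backwards.

From B3LYP/def2-SVP to B3LYP-D3(BJ)/def2-SVP, -9.7 kcal/mol is the shift of the trifluoromethyl member's reaction energy and -9.5 kcal/mol that of the methoxy member's; the difference between the two changes by 0.2 kcal/mol, from -4.5 kcal/mol to -4.3 kcal/mol.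

For 533 pairs from 315 reactions of the class, the median sizes are 8.9 kcal/mol for the shift of a reaction energy and 1.1 kcal/mol for the change of a difference; in eight pairs out of ten the change stays at 2.3 kcal/mol or less; of 419 pairs with a lower member at B3LYP/def2-SVP, that member is still the lower at B3LYP-D3(BJ)/def2-SVP in 364, the other one in 4, and the call is too close in 51; this pair was itself counted.

Looking ahead to the next pair of this class, take the difference at B3LYP-D3(BJ)/def2-SVP to be its value at B3LYP/def2-SVP: within 2.3 kcal/mol of that value eight times out of ten; of the 419 ranked pairs the ranking survives in 364; single reaction energies are shifted at least twice as much, 8.9 kcal/mol against 1.1 kcal/mol in the median; the counts compare one setting with the other and give no verdict on either level.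

This pair: a change of 0.2 kcal/mol in the difference, within the 2.3 kcal/mol that covers eight pairs in ten; and the methoxy member keeps the lower reaction energy from B3LYP/def2-SVP to B3LYP-D3(BJ)/def2-SVP.

How often such an estimate holds was counted on some computed cases of the class; for further cases it may hold less often.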